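In the reactant `C[N+:2]([CH-:7][C:3](F)=[CH2:8])=[CH2:9]`, the nitrogen N2 carries a positive formal charge and bears a methyl group, a double bond to the methylene end C9 and a single bond to C7. C7 carries a negative formal charge and one hydrogen, and is joined to C3. C3 bears a fluorine atom and a double bond to the methylene end C8. The product is `C[N:2]1[CH:7]=[C:3](F)[CH2:8][CH2:9]1`, a five-membered ring of N2, C7, C3, C8 and C9. The step drawn here, read from left to right, is a 1,5-electrocyclisation of a C-vinyl azomethine ylide. The one new bond is C9-C8, and it closes the ring. No pair of bonded atoms is parted on the product side. N2-C9 drops to a single bond, C3-C8 drops to a single bond, and C7-C3 rises to a double bond. The formal charges on N2 and C7 are gone in the product, where the fluorine atom stands on the doubly bonded C3, next to the new ring member C8. Each reaction energy is taken between the reactant and the product, each at its lowest located minimum; all energies are electronic energies in the gas phase; only the level of the energy changes: the geometries are those of B3LYP-D3(BJ)/def2-SVP. This step's reaction energy reads -31.9 kcal/mol at B3LYP-D3(BJ)/def2-SVP and -37.9 kcal/mol at ωB97M-V/def2-TZVP; that is a shift of -6.0 kcal/mol. Over 124 counted steps of this class, the median shift is -6.4 kcal/mol and eight of ten fall between -8.1 kcal/mol and -3.9 kcal/mol; this step is among those counted and lies inside that span. For a further step in this class, take 6.4 kcal/mol off the value at B3LYP-D3(BJ)/def2-SVP, and the result estimates its reaction energy at ωB97M-V/def2-TZVP, usually to within 2.5 kcal/mol, that span's farthest reach from its median; the margin tells how well the one level can stand in for the other in this class, not how accurate either is. This step by the rule: -31.9 kcal/mol less 6.4 kcal/mol comes to -38.3 kcal/mol; at ωB97M-V/def2-TZVP the calculation gives -37.9 kcal/mol; 0.4 kcal/mol apart, inside the margin.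

How often such an estimate holds was counted on some computed cases of the class; for further cases it may hold less often.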